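I look at the drawing: `[CH:9]#[N+:2][O-:8].O=C1C=C(F)C(=O)[CH:5]=[CH:7]1>>O=C1C=C(F)C(=O)[C@@H:5]2[CH:9]=[N:2][O:8][C@H:7]12` C5 and C7 each carry one hydrogen. Each of them stands next to a carbonyl carbon of the six-membered ring. The fluorine sits on the other ring double bond, on neither of these two atoms. In the small molecule, C9 carries one hydrogen, N2 stands in the middle with the positive formal charge, and O8 is the end atom with the negative formal charge. Two new bonds are needed: C9-C5 and O8-C7. C5-C7 drops to a single bond, and C9-N2 drops from a triple to a double bond. The reacting atoms form a ring of five atoms at the transition state.

The step drawn here, read from left to right, is a 1,3-dipolar cycloaddition of a nitrile oxide to an alkene.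

What can I say before any energy? The forecaster reasoned that the two carbonyl groups and the fluorine would pull electron density out of the alkene. It reasoned that this would lower the alkene's empty orbital and strengthen its pairing with the filled orbital of the dipole. The forecaster thought that a small and reactive dipole would lower the barrier further. The forecaster reasoned that lost conjugation at C5 and C7 would work against this. For the whole step, the forecaster reasoned that trading two pi bonds for two new sigma bonds would make the step strongly exothermic. It thought that lost cross-conjugation in the ring would trim that gain.

Now I need a convention. Unless something else is named, barriers are counted from the separated molecules and given in electronic energy, in the gas phase, at ωB97M-V/def2-TZVP//B3LYP-D3(BJ)/def2-SVP. For this saddle point, the calculation gives a barrier of 11.3 kcal/mol at ωB97M-V/def2-TZVP//B3LYP-D3(BJ)/def2-SVP in the gas phase, in electronic energy, above the separated molecules. The blind forecast of 12.0 kcal/mol for the barrier in electronic energy above the separated molecules at ωB97M-V/def2-TZVP//B3LYP-D3(BJ)/def2-SVP in the gas phase proved 0.7 kcal/mol too high, which counts as a hit.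

That is one number among several, so I go through the kinds of energy in turn. I start with a barrier of 12.6 kcal/mol at ωB97M-V/def2-TZVP//B3LYP-D3(BJ)/def2-SVP in the gas phase, in electronic energy with zero-point energy, above the separated molecules. Next I write down a barrier of 11.6 kcal/mol at ωB97M-V/def2-TZVP//B3LYP-D3(BJ)/def2-SVP in the gas phase, in enthalpy, above the separated molecules. The free energy of activation is the gap in Gibbs free energy between the saddle point and the starting molecules, at a chosen temperature and standard state. Here I get a barrier of 23.7 kcal/mol at ωB97M-V/def2-TZVP//B3LYP-D3(BJ)/def2-SVP in the gas phase, in free energy (harmonic, 1 atm), above the separated molecules. The low modes come next, with a barrier of 24.0 kcal/mol at ωB97M-V/def2-TZVP//B3LYP-D3(BJ)/def2-SVP in the gas phase, in free energy (low modes after Grimme, 1 atm), above the separated molecules. Now I change the standard state and note a barrier of 21.8 kcal/mol at ωB97M-V/def2-TZVP//B3LYP-D3(BJ)/def2-SVP in the gas phase, in free energy (harmonic, 1 M), above the separated molecules. My last entry in this series is a barrier of 22.2 kcal/mol at ωB97M-V/def2-TZVP//B3LYP-D3(BJ)/def2-SVP in the gas phase, in free energy (low modes after Grimme, 1 M), above the separated molecules.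

I keep the structures and change the method. Level after level on the same structures (the saddle point and the minima on both sides, from B3LYP-D3(BJ)/def2-SVP), the barrier in electronic energy above the separated molecules in the gas phase reads 7.0 kcal/mol at B3LYP-D3(BJ)/def2-SVP, 5.3 kcal/mol at B3LYP-D3(BJ)/6-31G(d), 14.0 kcal/mol at M06-2X/def2-TZVP and 11.3 kcal/mol at ωB97M-V/def2-TZVP. Against the level of the geometry, in electronic energy in the gas phase, the change from B3LYP-D3(BJ)/def2-SVP to B3LYP-D3(BJ)/6-31G(d)//B3LYP-D3(BJ)/def2-SVP lowers the barrier, counted from the separated molecules, by 1.7 kcal/mol. The second comparison runs the other way: in electronic energy in the gas phase, the change from B3LYP-D3(BJ)/def2-SVP to M06-2X/def2-TZVP//B3LYP-D3(BJ)/def2-SVP raises the barrier, counted from the separated molecules, by 7.0 kcal/mol.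

Where does the step lead? The path ends with a reaction energy of -35.6 kcal/mol at ωB97M-V/def2-TZVP//B3LYP-D3(BJ)/def2-SVP in the gas phase, in electronic energy, between the minima at the two ends of the path. I also note a reaction energy of -26.8 kcal/mol at B3LYP-D3(BJ)/def2-SVP in the gas phase, in electronic energy, between the minima at the two ends of the path. I then write down a reaction energy of -40.5 kcal/mol at ωB97M-V/def2-TZVP//B3LYP-D3(BJ)/def2-SVP in the gas phase, in electronic energy, between the separate, relaxed molecules of the two sides. The blind forecast of -38.0 kcal/mol for the reaction energy in electronic energy between the separate, relaxed molecules of the two sides at ωB97M-V/def2-TZVP//B3LYP-D3(BJ)/def2-SVP in the gas phase proved 2.5 kcal/mol too high.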